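`C[c:5]1[n:2][n:3](-c2cccc(F)c2)[c:6](=O)[o:8]1`

Start with what hangs on the ring. C5 carries a methyl group and is bonded to N2 and to the ring oxygen O8. N3 carries the fluorophenyl group and is bonded to N2 and to C6. C6 is the carbonyl carbon, so it holds an oxygen outside the ring and is bonded to O8 inside it. That makes a five-membered ring of C5, N2, N3, C6 and O8.

Drawn out, the reaction is `C[c:5]1[n:2][n:3](-c2cccc(F)c2)[c:6](=O)[o:8]1>>C[C:5]#[N+:2][N-:3]c1cccc(F)c1.O=[C:6]=[O:8]`. As drawn, from left to right, this step is a loss of carbon dioxide from a 1,3,4-oxadiazol-2(3H)-one to a nitrile imine.

Two ring bonds break: C5-O8, between the methyl-bearing carbon and the ring oxygen, and N3-C6, between the aryl-bearing nitrogen and the carbonyl carbon. No bond forms between atoms that were apart. On the right of the arrow, C6, O8 and the outer oxygen make up carbon dioxide, and C6-O8 rises to a double bond there. The other fragment is an open chain: the methyl group on C5, a C5-N2 link drawn triple, then N2 with a formal plus charge, N3 with a formal minus charge, and the fluorophenyl group still on N3. The methyl group and the fluorophenyl group stay as they are in the drawing, and each fragment keeps the groups it started with.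

Now to the path itself: barriers are counted from the minimum at the reactant end of the path; unless something else is named they are given in electronic energy, in the gas phase, at B3LYP-D3(BJ)/def2-SVP. Bond orders are Wiberg bond orders in the IAO basis. The bonds to watch are C5-O8 and N3-C6: at 1% of the stretch of the path in which the bonds change the electronic energy at B3LYP-D3(BJ)/def2-SVP in the gas phase is 7.8 kcal/mol above the minimum at the reactant end of the path, with C5-O8 at 1.47 Å (bond order 0.97), N3-C6 at 1.41 Å (1.07). The path runs in one stage.

Where does the transition state lie? The transition state lies at 54% of the stretch of the path in which the bonds change. How high does the path go? The calculation gives a barrier in electronic energy above the minimum at the reactant end of the path at B3LYP-D3(BJ)/def2-SVP in the gas phase that comes to 53.9 kcal/mol. Beside it stands a barrier in electronic energy above the minimum at the reactant end of the path at ωB97M-V/def2-TZVP//B3LYP-D3(BJ)/def2-SVP in the gas phase that comes to 59.6 kcal/mol.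

How far have the two breaking bonds come at the transition state? The two breaking bonds have made 70% of their change in bond order at the transition state, on average: by that measure (under 40% early, over 60% late) it is late; where it lies on the way, in per cent of the stretch, is another measure.

Back to C5-O8 and N3-C6 once more: at 96% of the stretch of the path in which the bonds change the electronic energy at B3LYP-D3(BJ)/def2-SVP in the gas phase is 45.4 kcal/mol above the minimum at the reactant end of the path, with C5-O8 at 2.73 Å (bond order 0.01), N3-C6 at 2.22 Å (0.14). At 96% of that stretch the path is not yet at its end: the energy there lies 7.8 kcal/mol above the minimum at the product end of the path. The step as a whole comes with a reaction energy of 37.6 kcal/mol in electronic energy between the minima at the two ends of the path at B3LYP-D3(BJ)/def2-SVP in the gas phase.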